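Student: How does this addition run from start to finish, and how high is the climb?

Let us begin with what the drawings show. One partner is `[O:1]=[CH:2]CO`, an aldehyde whose carbonyl carbon C2 carries the oxygen O1 and, beside it, a hydroxymethyl group. The other partner is `C/[CH:9]=[C:5](/C)[NH2:7]`, in which the carbon C9 bears a methyl group and is doubly bonded to C5. C5 in turn bears a methyl group and the amino nitrogen N7, which carries H7. The product is `[H]/[N:7]=[C:5](/C)[CH:9](C)[CH:2]([OH:1])CO`. Comparing the two sides, C2-C9 forms, O1-H7 forms and N7-H7 breaks. In the drawings C9-C5 drops to a single bond, C5-N7 rises to a double bond, and C2-O1 drops to a single bond. At the transition state the reacting atoms form a ring of six atoms: N7, C5, C9, C2, O1 and H7.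

What would one expect from these structures alone? The forecaster reasoned that the amino group on C5 would push electron density toward C9, and it thought that the hydroxymethyl group would make C2 a good target for attack. The forecaster argued that making the carbon-carbon bond should be the demanding part, since it would cost the conjugation of the amine partner and the flat shape at C2. It therefore expected C2-C9 to change before O1-H7, with H7 expected to remain largely on N7 at the top of the climb. The hydrogen transfer was expected to finish afterwards in a second phase, so that the path would run in two stages. The forecaster judged that the transition state should be central. It also expected a neutral, cyclic addition to have a moderate barrier.

Now to the calculation, with two conventions to settle. For the energies, the level is B3LYP-D3(BJ)/def2-SVP in the gas phase and the energies are given in electronic energy, unless something else is named; a barrier is counted from the complex of the two partners. For the bonds, charges are IAO charges and bond orders are Wiberg bond orders in the IAO basis.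

Walk along the path from the reactant end and watch three things: the gap between C2 and C9, and the position of H7 relative to N7 and to O1. On the way up, 25% into the stretch of the path in which the bonds change, the electronic energy at B3LYP-D3(BJ)/def2-SVP in the gas phase stands at 16.4 kcal/mol above the complex of the two partners; C2-C9 is 2.24 Å long (bond order 0.22), O1-H7 is 1.73 Å long (0.10), N7-H7 is 1.06 Å long (0.79).

Where does the top lie? In the computed path, the transition state comes at 46% of the stretch of the path in which the bonds change. On that location, the blind forecast that the transition state would be central holds: judged by how far the bond changes have come, the transition state is central. The height of the climb comes out as a barrier in electronic energy above the complex of the two partners at B3LYP-D3(BJ)/def2-SVP in the gas phase that comes to 25.0 kcal/mol. A second level on the same geometry yields a barrier in electronic energy above the complex of the two partners at ωB97M-V/def2-TZVP//B3LYP-D3(BJ)/def2-SVP in the gas phase that comes to 27.5 kcal/mol. As for the height, the blind forecast of 18.0 kcal/mol for the barrier in electronic energy above the complex of the two partners at B3LYP-D3(BJ)/def2-SVP in the gas phase was 7.0 kcal/mol too low.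

Next, look at the same three contacts near the product end. There, 98% into the stretch of the path in which the bonds change, the electronic energy at B3LYP-D3(BJ)/def2-SVP in the gas phase stands at 1.1 kcal/mol below the complex of the two partners; C2-C9 is 1.60 Å long (bond order 0.91), O1-H7 is 0.97 Å long (0.80), N7-H7 is 1.89 Å long (0.06).

Two questions remain, the sequence of the bonds and the form of the path. The blind forecast that C2-C9 would change before O1-H7 along the path has the numbers leaning in its favour: on the way up they put C2-C9 ahead, though not by enough on every measure for a firm call. Regarding the form of the path, the forecast that the path would run in two stages does not hold: the path runs in one stage.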